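You start with what the drawing gives you, the groups on and next to the reacting atoms: `[H]/N=[C:6](/N)[N+:3](=[C:4](C)C)[CH-:5]C>>[H]/N=[C:6](/N)[CH:5](C)[N:3]=[C:4](C)C`. What changes in this step is this: a carbon-carbon bond forms and a carbon-nitrogen bond breaks; the class of this step holds steps that start from one molecule, taken from a public data set and computed anew, that share one pattern of such changes with it. The class takes in which changing bonds share an atom and leaves out all else in a structure; in size the members go up to 10 non-hydrogen atoms.

What do you see at N3 in the reactant? Three neighbours: C6, C4 and C5. N3 carries a formal positive charge and a double bond to C4, and C4 bears two methyl groups. C5 carries the formal negative charge, along with one hydrogen and one methyl group. C6 stands between N3 and two further nitrogens, an imino nitrogen joined by a double bond and an amino nitrogen joined by a single bond. The molecule as a whole is neutral, with its two formal charges on neighbouring atoms. Which bonds change? C5-C6 forms and C6-N3 breaks, in the same step. At the saddle point, three of the four labelled atoms form a ring, and the other labelled atom lies outside it. And what is new in the product? C5 now bears its hydrogen, its methyl group, N3 and C6, and has no formal charge. N3 is neutral, with C5 and C4 as its two neighbours. C6 has C5 as its neighbour in place of N3.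

On geometries from B3LYP-D3(BJ)/def2-SVP throughout: electronic energies in the gas phase, with barriers from the minimum at the reactant end of the path. 28.8 kcal/mol at M06-2X/def2-TZVP, 28.5 kcal/mol at ωB97M-V/def2-TZVP: this step's barrier moves by -0.3 kcal/mol between the two. The class's own record, 155 steps computed alike: a median move of -0.4 kcal/mol, eight of ten from -1.3 kcal/mol to +1.2 kcal/mol: this step lies inside that span. In the median the class hardly moves, by -0.4 kcal/mol: what matters is the allowance; for a next step computed alike expect the barrier at ωB97M-V/def2-TZVP within 1.6 kcal/mol of its barrier at M06-2X/def2-TZVP plus the class's median: of the steps counted, eight of ten or more bear that out. Taken as it is, this step's barrier at M06-2X/def2-TZVP misses the one at ωB97M-V/def2-TZVP by 0.3 kcal/mol; with the median added it reads 28.4 kcal/mol and misses by 0.1 kcal/mol: within the allowance. This step belongs to the 155 steps counted.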